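In `O=[C:5]=[CH:1]Cl.C1CC([CH:9]=[O:4])C1>>O=[C:5]1[C@H:1](Cl)[C@H:9](C2CCC2)[O:4]1` the bonds that have to be made are C1-C9 and C5-O4. What has to give way is one bond each of two double bonds: C1-C5 drops to a single bond, and C9-O4 drops to a single bond. The step drawn here, read from left to right, is a [2+2] cycloaddition of a ketene with a carbonyl compound to a beta-lactone. On the left stands chloroketene, `O=[C:5]=[CH:1]Cl`, in which C5 is doubly bonded both to C1 and to an oxygen that carries no label, while C1 bears chlorine and one hydrogen. Its partner is cyclobutanecarbaldehyde, `[O:4]=[CH:9]C1CCC1`: C9 is the aldehyde carbon, doubly bonded to O4 and bearing one hydrogen and a cyclobutyl group. On the right stands a single molecule, `O=[C:5]1[O:4][C@@H:9](C2CCC2)[C@H:1]1Cl`, whose four-membered ring runs from C1 to C5, on to O4, then to C9 and back to C1. In that ring C5 is the carbonyl carbon of the lactone, and O4 is the ring oxygen, with two single bonds. C1 is now a ring carbon with four single bonds, one of them to chlorine. C9 is the ring carbon that bears the cyclobutyl group. The product is drawn with a specified configuration at both C1 and C9.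
Reaction energies are differences between the separate, relaxed molecules of the two sides; electronic energies in the gas phase are used throughout; both levels are run on one set of geometries, from B3LYP-D3(BJ)/def2-SVP. This step's reaction energy reads -33.3 kcal/mol at B3LYP/def2-SVP and -39.4 kcal/mol at B3LYP-D3(BJ)/def2-SVP, a shift of -6.1 kcal/mol. Over 383 counted steps of this class, shifts run from -7.2 kcal/mol to -4.3 kcal/mol in eight cases of ten, with a median of -5.6 kcal/mol; among those counted, this step lies inside that span. For a further step in this class, take 5.6 kcal/mol off the value at B3LYP/def2-SVP, and the result estimates that step's reaction energy at B3LYP-D3(BJ)/def2-SVP, give or take 1.6 kcal/mol, as far as that span reaches from the median; such a margin covers the move from one level to the other and says nothing of the error left at the second. This step by the rule: -33.3 kcal/mol less 5.6 kcal/mol comes to -38.9 kcal/mol; the value computed at B3LYP-D3(BJ)/def2-SVP is -39.4 kcal/mol, a gap of 0.5 kcal/mol, inside the margin.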